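In `FC(F)(F)[C@@H:5]([O:6][CH:2]=[CH2:9])[CH:8]=[CH2:1]` the carbon C5 bears a trifluoromethyl group, the ether oxygen O6 and the vinyl group that begins at C8. O6 in turn bears a second vinyl group, made of C2 and C9. The six atoms C1, C8, C5, O6, C2 and C9 can close to a ring, and the saddle point has this ring as a chair.

Which bonds must change? C9-C1 forms and O6-C5 breaks. C2-O6 rises to a double bond, as does C5-C8, while C2-C9 and C8-C1 drop to single bonds, and the aldehyde `O=CCC/C=C/C(F)(F)F` results.

How much energy should the step release? The forecaster reasoned that the new carbonyl group would drive the step. It expected the loss of the contact between oxygen and the trifluoromethyl group on one carbon to take away some of that gain.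

How high should the barrier be? The forecaster thought that positive character would develop at C5 as its bond to oxygen breaks. It expected the trifluoromethyl group to oppose this and to push the barrier somewhat above that of an unsubstituted chair.

Here an energy is needed, and energies are given in electronic energy at ωB97M-V/def2-TZVP//B3LYP-D3(BJ)/def2-SVP in the gas phase, unless something else is named, and a barrier is counted from the reactant at its lowest located minimum. For the climb to the saddle point the calculation gives a 31.9 kcal/mol barrier. On the barrier, the forecast of 31.0 kcal/mol for the barrier came out 0.9 kcal/mol too low, which counts as a hit. On the reaction energy, the blind forecast of -17.0 kcal/mol for the reaction energy between the separate, relaxed molecules of the two sides at ωB97M-V/def2-TZVP came out 3.9 kcal/mol too high.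

What else can be called the barrier? Zero-point energy is the vibrational energy that a molecule keeps even at absolute zero. With it this level gives a 30.9 kcal/mol barrier in electronic energy with zero-point energy.

Enthalpy adds the thermal energy of motion at the chosen temperature. At this level, going from electronic energy to enthalpy lowers the barrier by 1.6 kcal/mol.

Free energy subtracts the entropy term from the enthalpy, here with every vibration treated as a harmonic oscillator. The calculation then gives a 32.1 kcal/mol barrier in free energy (harmonic, 1 atm) above the reactant at its lowest located minimum at ωB97M-V/def2-TZVP//B3LYP-D3(BJ)/def2-SVP in the gas phase.

The treatment after Grimme blends a harmonic oscillator's entropy with a free rotor's for each vibration, with the rotor's share growing as the vibration softens. At this level, going from electronic energy to free energy (low modes after Grimme, 1 atm) moves the barrier by 0.3 kcal/mol, which counts as about the same.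

From where is the climb counted? The minimum at the reactant end of the path is a starting point of its own. From there the calculation gives a 31.8 kcal/mol barrier in electronic energy above the minimum at the reactant end of the path at ωB97M-V/def2-TZVP//B3LYP-D3(BJ)/def2-SVP in the gas phase.

What do other levels give? In the calculation, on this one geometry the barrier in electronic energy above the reactant at its lowest located minimum comes to 26.7 kcal/mol at B3LYP-D3(BJ)/def2-SVP, 32.5 kcal/mol at M06-2X/def2-TZVP, 33.0 kcal/mol at ωB97X-D/def2-SVP and 31.9 kcal/mol at ωB97M-V/def2-TZVP.

What does a surrounding medium do? At the level of the geometry, going from the gas phase to a conductor-like polarizable continuum model of toluene at B3LYP-D3(BJ)/def2-SVP moves the barrier by 0.8 kcal/mol, which counts as about the same, and going from the gas phase to a conductor-like polarizable continuum model of acetonitrile at B3LYP-D3(BJ)/def2-SVP lowers the barrier by 1.7 kcal/mol.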